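The reactant side holds two separate molecules, and the labelled reaction is `O=[C:7]=[CH:9]Cl.CCO[CH:5]=[CH2:6]>>CCO[C@@H:5]1[C:7](=O)[C@@H:9](Cl)[CH2:6]1`. One molecule is a ketene with a chlorine on its terminal carbon; the other is a vinyl ether whose oxygen carries an ethyl group. As drawn, C9-C6 forms and C7-C5 forms, which gives a four-membered ring, while C9-C7 drops to a single bond and C5-C6 drops to a single bond. In the naming used below, partner A is `O=[C:7]=[CH:9]Cl`, which bears C7 and C9, and partner B is `[CH2:6]=[CH:5]OCC`, which bears C5 and C6. In the calculation at the reactant end of the path the two partners lie side by side in one complex.

Bond by bond, the Wiberg order (IAO basis, at B3LYP-D3(BJ)/def2-SVP) at the reactant end of the path, then at the transition state, then at the product end: C9-C6 0.00, 0.30, 0.98; C7-C5 0.00, 0.57, 0.90; C9-C7 1.69, 1.34, 0.94; C5-C6 1.87, 1.24, 0.97.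

C7 is the central ketene carbon, double-bonded to oxygen, and C5 is the vinyl carbon that bears the ethoxy group; C9 carries the chlorine and C6 is the methylene end of the vinyl group. For these two new ring bonds the computed orders show that among the bonds that form or break the one furthest along at the transition state is C7-C5, which forms, at 64% of its change in bond order; the one least far along is C9-C6, which forms, at 31%.

Again reactant end, transition state, product end of the path: the labelled atoms' IAO charges, at B3LYP-D3(BJ)/def2-SVP, in e: C9 -0.37, -0.26, -0.16; C7 0.42, 0.30, 0.37; C5 0.07, 0.06, 0.04; C6 -0.37, -0.21, -0.26.

At the carbonyl carbon of the ketene, which lies between the oxygen and C9, on the way to the transition state C7 has become more negative by 0.12 e: the largest such shift among the labelled atoms. At the methylene carbon of the vinyl ether, whose only carbon neighbour in the reactant is C5, the picture is that among the labelled atoms C6 has become more positive by 0.16 e on the way to the transition state, more than any other. Counted over the whole vinyl ether, ethoxy group included, partner B as a whole bears a net charge of +0.23 e at the transition state: it has given up that much negative charge to the other partner.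

The Wiberg orders of an atom's own changing bonds, summed at the reactant end of the path, then at the transition state, then at the product end: C7 (C7-C5 and C9-C7): 1.69, 1.91, 1.84, with a value at the transition state that is neither its lowest nor its highest by as much as 0.10; C6 (C9-C6 and C5-C6): 1.87, 1.54, 1.95, with its lowest value at the transition state.

For the closure of the cyclobutanone ring through C7-C5 and C9-C6 the calculation gives a 21.7 kcal/mol barrier in electronic energy above the separated molecules at ωB97M-V/def2-TZVP//B3LYP-D3(BJ)/def2-SVP in the gas phase.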